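I start with the drawn structures. The methyl member is `C/[N:2]=[C:1](N)/[C:7](C)=[CH:6]/N`, the amino member `C[C:7](/[C:1](N)=[N:2]/N)=[CH:6]\N`. Both are open chains running N2, C1, C7, C6. C1 bears an amino group, C7 a methyl group, C6 an amino group. These three groups are shared. The one change sits on N2 itself: a methyl group in one chain, an amino group in the other.

What must happen? C6-N2 forms, and a ring of four atoms closes. C1-N2 drops to a single bond. C7-C6 drops to a single bond. C1-C7 rises to a double bond. N2 takes on a new bond, and the varied group hangs directly on that atom.

From the structures alone, what would one expect? The forecaster reasoned that the lone pair of the amino nitrogen on N2 pushes into the double bond to C1 and would stabilise the open chain. It reasoned that this stabilisation would be given up as N2 turns pyramidal on the way to the ring. The forecaster argued that the localising lone pair on N2 would be forced next to the lone pair of the attached nitrogen, a repulsion that the methyl chain should escape. The amino group on C6 was expected to cancel between the two chains. The forecaster concluded that the methyl chain would close across the lower barrier, with a gap between the two.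

Now I need energies, and I fix the convention: what follows is electronic energy at ωB97M-V/def2-TZVP on geometries from B3LYP-D3(BJ)/def2-SVP in the gas phase wherever nothing else is named, with each barrier counted from the minimum at the reactant end of the path. On the order of the two barriers, the blind forecast that the methyl member would have the lower barrier does not hold: the barrier in electronic energy above the minimum at the reactant end of the path at ωB97M-V/def2-TZVP//B3LYP-D3(BJ)/def2-SVP in the gas phase for the methyl member, 37.3 kcal/mol, is higher than that for the amino member, 34.4 kcal/mol. By the calculation, the barrier in electronic energy above the minimum at the reactant end of the path at ωB97M-V/def2-TZVP//B3LYP-D3(BJ)/def2-SVP in the gas phase of the amino member lies 2.9 kcal/mol below that of the methyl member. On the size of the gap, the blind forecast of 3.0 kcal/mol for the gap by which the methyl member would lie below the other, both barriers taken in electronic energy above the minimum at the reactant end of the path at ωB97M-V/def2-TZVP//B3LYP-D3(BJ)/def2-SVP in the gas phase, came out 5.9 kcal/mol too large.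

Next I look at each transition state. One note on terms: bond orders are Wiberg bond orders in the IAO basis and charges are IAO charges, at B3LYP-D3(BJ)/def2-SVP. The new bond is my opening question, and the calculation finds that the share of its change in bond order that C6-N2 has made at the transition state of the methyl member, 51%, and that at the transition state of the amino member, 53%, are about the same. In the calculation, the transition state is central in both members. Then the atom that carries the change: the charge on N2 at the transition state of the methyl member, -0.38 e, is more negative than that at the transition state of the amino member, -0.29 e. At the other end of the new bond, the charge on C6 at the transition state of the amino member, 0.08 e, is more negative than that at the transition state of the methyl member, 0.11 e. Where does each step end? The calculation finds that the reaction energy in electronic energy between the minima at the two ends of the path at ωB97M-V/def2-TZVP//B3LYP-D3(BJ)/def2-SVP in the gas phase for the methyl member, 20.4 kcal/mol, and that for the amino member, 20.9 kcal/mol, are about the same.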